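We start from the reaction as drawn: `[H]/N=[C:9]([C:4](C)=O)/[CH:2]=[CH:5]/O>>C[C:4](=O)[CH:5](O)[CH:2]=[C:9]=N`. Of the two carbons of the enol double bond, is the one next to the imine carbon at its most positive at the transition state, among the three places along the path? On the left we have an imine whose carbon holds an acetyl group and a hydroxy-substituted vinyl group; on the right the acetyl group sits on the carbon that holds the hydroxyl group. C4-C5 forms and C4-C9 breaks, and the reacting atoms make a ring of four atoms at the transition state.

Reactant end of the path, transition state, product end: in that order, the labelled atoms' IAO charges, at B3LYP-D3(BJ)/def2-SVP, in e: C4 0.35, 0.32, 0.37; C9 0.12, 0.14, 0.21; C2 -0.26, -0.13, -0.30; C5 0.11, 0.06, 0.07. C2 is the vinyl carbon that lies between the imine carbon C9 and the hydroxyl-bearing carbon C5, and C2 is more positive at the transition state than at either end of the path: by 0.13 e than at the reactant end, by 0.17 e than at the product end. Taken together, the labelled atoms bear less charge, whatever its sign, at the transition state than at either end of the path.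

The Wiberg bond orders (IAO basis, at B3LYP-D3(BJ)/def2-SVP) of the bonds that change, again at the reactant end of the path, the transition state and the product end: C4-C5 0.00, 0.49, 0.94; C4-C9 0.96, 0.51, 0.00; C9-C2 1.11, 1.19, 1.78; C5-C2 1.71, 1.16, 0.96. A synchronicity of 1 would mean that the bonds that form or break (C4-C5 and C4-C9) have all gone through the same share of their change in bond order at the transition state; it is 0.95, and the bonds that only change their order are not counted in it. C4 is the carbonyl carbon of the acetyl group, the atom that travels across the ring, and C4-C5 makes up 57% of the stretching of the two forming and breaking bonds in the transition state's imaginary mode (766i cm-1): the largest share. Reactant end of the path, transition state, product end: in that order, the sum of the Wiberg orders of the changing bonds that end at one atom: C2 (C9-C2 and C5-C2): 2.82, 2.35, 2.74, the transition state's the lowest of the three. Of every 100 labelled carbon and hydrogen atoms, in the steps computed for this set as this one was, that have two or more changing bonds and are more positive at the transition state than at either end of the path, the sum of these bonds' orders is lowest at the transition state, by 0.10 or more against both ends, in 84, neither lowest nor highest by that much in 15, and highest in 1; C2 is one of the 84 with the lowest sum at the transition state. For the acetyl group's passage from C9 to C5 our calculation gives a 74.9 kcal/mol barrier in electronic energy above the minimum at the reactant end of the path at ωB97M-V/def2-TZVP//B3LYP-D3(BJ)/def2-SVP in the gas phase.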